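What can be read off the drawn structures alone? The reactant `C=[C:7]=[N:1][C:6](O)=[C:3](C)C` is an open chain. N1 stands in the middle, joined on one side to C7 and on the other to C6. C7 is a cumulated carbon: it is double-bonded to N1 and also to a terminal methylene group. C6 carries a hydroxyl group and is double-bonded to C3, and C3 carries two methyl groups. In the product `C=[C:7]1[N:1]=[C:6](O)[C:3]1(C)C` the same atoms make a ring of four: C7, N1, C6 and C3, with the methylene group left outside the ring on C7.

Which bonds must change for that? C3-C7 forms, and it is the only new bond. C6-C3 drops to a single bond. C6-N1 rises to a double bond. N1-C7 drops to a single bond. No bond breaks outright, and the reacting atoms are the four ring atoms themselves.

What would one expect from this alone? The forecaster reasoned that the hydroxyl group and the two methyl groups should help C3 attack C7. It thought that the central carbon of the cumulated unit should be receptive to such an attack, which should keep the barrier from being extreme. Against this, the forecaster argued that the cost of building a small ring would have to be paid while bonding is still weak. It therefore expected a transition state resembling the product, with the ring angles largely developed. It also expected a single bond-forming event with no intermediate on the way.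

Each of these claims needs a number. To fix terms, by bond order is meant the Wiberg bond order in the IAO basis, by charge the IAO charge. And as the convention for what follows, energies are given in electronic energy at B3LYP-D3(BJ)/def2-SVP in the gas phase, unless something else is named, and a barrier is counted from the minimum at the reactant end of the path.

Where do C3 and C7 stand when the bond changes set in, and what has been paid by then? The calculation gives that at 3% of the stretch of the path in which the bonds change the electronic energy at B3LYP-D3(BJ)/def2-SVP in the gas phase is 23.1 kcal/mol above the minimum at the reactant end of the path, with C3-C7 at 2.47 Å (bond order 0.12).

The next thing to know is where the top lies along that stretch. According to the calculation, the transition state comes at 39% of the stretch of the path in which the bonds change. On its position: the blind forecast that the transition state would be late does not hold: judged by how far the bond changes have come, the transition state is central.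

How high is that top? The calculation gives a barrier of 33.0 kcal/mol in electronic energy above the minimum at the reactant end of the path at B3LYP-D3(BJ)/def2-SVP in the gas phase. On the same geometries, the second method yields a barrier of 31.2 kcal/mol in electronic energy above the minimum at the reactant end of the path at ωB97M-V/def2-TZVP//B3LYP-D3(BJ)/def2-SVP in the gas phase. As for the height, the blind forecast of 32.0 kcal/mol for the barrier in electronic energy above the minimum at the reactant end of the path at B3LYP-D3(BJ)/def2-SVP in the gas phase came out 1.0 kcal/mol too low, which counts as a hit.

What remains to be looked at is the product side, where the ring is closing and the distance between C3 and C7 is the thing to watch. The calculation gives that at 96% of the stretch of the path in which the bonds change the electronic energy at B3LYP-D3(BJ)/def2-SVP in the gas phase is 11.5 kcal/mol above the minimum at the reactant end of the path, with C3-C7 at 1.65 Å (bond order 0.89).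

Is there any stop between these points? On the shape of the path: the blind forecast that the path would run in one stage holds: the path runs in one stage.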